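Start with what you can read off the drawing: `CC(C)/[N:2]=[CH:1]/[C:8](C(F)(F)F)=[N+:3]=[N-:9]>>CC(C)[n:2]1[cH:1][c:8](C(F)(F)F)[n:3][n:9]1`. An isopropyl group sits on the imine nitrogen N2, and one hydrogen sits on C1. A trifluoromethyl group sits on C8, the diazo carbon, and the chain then runs on through N3 to the terminal nitrogen N9. What has to happen? N2-N9 forms, and a five-membered ring closes through N2, C1, C8, N3 and N9.

As drawn, from left to right, this step is a ring closure of an alpha-diazoimine to a 1,2,3-triazole.

What would you guess from the structures alone? The forecaster reasoned that this closure should be easy because the transition state would be early. It reasoned that the trifluoromethyl group should steady the open diazo reactant and should slightly raise the barrier. The forecaster expected a strongly downhill reaction energy from the loss of the diazo group and the gain of an aromatic ring. That same group would trim the energy release slightly.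

Now you need a convention for the numbers. The setting, unless another is named: electronic energy, ωB97M-V/def2-TZVP//B3LYP-D3(BJ)/def2-SVP, the gas phase, with a barrier measured from the minimum at the reactant end of the path. For this saddle point, the calculation arrives at a barrier of 7.5 kcal/mol above the minimum at the reactant end of the path, in electronic energy at ωB97M-V/def2-TZVP//B3LYP-D3(BJ)/def2-SVP in the gas phase. The blind forecast of 13.0 kcal/mol for the barrier in electronic energy above the minimum at the reactant end of the path at ωB97M-V/def2-TZVP//B3LYP-D3(BJ)/def2-SVP in the gas phase was 5.5 kcal/mol too high.

But is that the only number you may call the barrier? Walk along the kinds of energy. The first stop is a barrier of 7.3 kcal/mol above the minimum at the reactant end of the path, in electronic energy with zero-point energy at ωB97M-V/def2-TZVP//B3LYP-D3(BJ)/def2-SVP in the gas phase. Next comes a barrier of 6.7 kcal/mol above the minimum at the reactant end of the path, in enthalpy at ωB97M-V/def2-TZVP//B3LYP-D3(BJ)/def2-SVP in the gas phase. One stop on stands a barrier of 7.9 kcal/mol above the minimum at the reactant end of the path, in free energy (harmonic, 1 atm) at ωB97M-V/def2-TZVP//B3LYP-D3(BJ)/def2-SVP in the gas phase.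

The treatment of low modes after Grimme gives each vibration an entropy between that of a harmonic oscillator and that of a free rotor, closer to the rotor the softer the vibration, while zero-point energy and enthalpy stay harmonic. That treatment leaves you with a barrier of 7.8 kcal/mol above the minimum at the reactant end of the path, in free energy (low modes after Grimme, 1 atm) at ωB97M-V/def2-TZVP//B3LYP-D3(BJ)/def2-SVP in the gas phase. Now turn to the standard state, where the calculation reports a barrier of 7.9 kcal/mol above the minimum at the reactant end of the path, in free energy (harmonic, 1 M) at ωB97M-V/def2-TZVP//B3LYP-D3(BJ)/def2-SVP in the gas phase. Beside it stands a barrier of 7.8 kcal/mol above the minimum at the reactant end of the path, in free energy (low modes after Grimme, 1 M) at ωB97M-V/def2-TZVP//B3LYP-D3(BJ)/def2-SVP in the gas phase.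

What happens if you keep the geometries and swap the method? The barrier in electronic energy above the minimum at the reactant end of the path in the gas phase, always with the saddle point and the minima on both sides as optimised at B3LYP-D3(BJ)/def2-SVP, comes to 5.2 kcal/mol at B3LYP-D3(BJ)/def2-SVP, 8.3 kcal/mol at M06-2X/6-31G(d), 9.4 kcal/mol at M06-2X/def2-TZVP, 5.5 kcal/mol at PBE0-D3(BJ)/def2-SVP and 7.5 kcal/mol at ωB97M-V/def2-TZVP. How do these compare with the method that made the geometries? With B3LYP-D3(BJ)/def2-SVP as the reference, PBE0-D3(BJ)/def2-SVP//B3LYP-D3(BJ)/def2-SVP moves the barrier, counted from the minimum at the reactant end of the path, by no more than 0.3 kcal/mol, in electronic energy in the gas phase: the two values count as about the same. Next in the comparison, with B3LYP-D3(BJ)/def2-SVP as the reference, M06-2X/6-31G(d)//B3LYP-D3(BJ)/def2-SVP gives a barrier, counted from the minimum at the reactant end of the path, that is 3.1 kcal/mol higher, in electronic energy in the gas phase. And for the remaining one, with B3LYP-D3(BJ)/def2-SVP as the reference, M06-2X/def2-TZVP//B3LYP-D3(BJ)/def2-SVP gives a barrier, counted from the minimum at the reactant end of the path, that is 4.2 kcal/mol higher, in electronic energy in the gas phase.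

Where does the step lead? The closure shows a -25.9 kcal/mol reaction energy between the minima at the two ends of the path, in electronic energy at B3LYP-D3(BJ)/def2-SVP in the gas phase. The step reaches a -29.7 kcal/mol reaction energy between the minima at the two ends of the path, in electronic energy at ωB97M-V/def2-TZVP//B3LYP-D3(BJ)/def2-SVP in the gas phase. The blind forecast of -27.0 kcal/mol for the reaction energy in electronic energy between the minima at the two ends of the path at ωB97M-V/def2-TZVP//B3LYP-D3(BJ)/def2-SVP in the gas phase was 2.7 kcal/mol too high.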